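Notes to self on this step: `N#Cc1cccc([C:4]#[N+:6][O-:3])c1.C[C:7]#[C:5]CO>>C[c:7]1[o:3][n:6][c:4](-c2cccc(C#N)c2)[c:5]1CO`.

The forecaster's first thought on seeing these structures was that the three-atom unit C4, N6, O3 would add across the alkyne triple bond.

The step drawn here, read from left to right, is a 1,3-dipolar cycloaddition of a nitrile oxide to an alkyne.

Partner A is `N#Cc1cccc([C:4]#[N+:6][O-:3])c1`, which bears O3, C4 and N6, and partner B is `C[C:7]#[C:5]CO`, which bears C5 and C7.

Reading the drawing before anything else: N6 sits between C4 and O3 and carries the formal plus charge, and O3 carries the formal minus. C4 bears the aryl ring, whose cyano group stands meta to C4. On the alkyne, C5 bears the hydroxymethyl group and C7 the methyl group. Two bonds form, C4-C5 and O3-C7, and the drawn product has a five-membered ring made of O3, N6, C4, C5 and C7.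

The forecaster reasoned that two pi bonds would be traded for two sigma bonds in a new ring. It expected a large driving force from that trade, so the transition state should sit early and well before the product in bond distances. The forecaster thought the aryl group with its cyano substituent would lower the acceptor orbital of the dipole. It expected the methyl and hydroxymethyl groups to make the alkyne a somewhat better partner. Neither effect should be strong, and the alkyne should still have to bend out of linearity, so the barrier from the complex should fall in the ordinary range for a dipole adding to an alkyne.

For the distances, the forecaster judged C4 to be the more electrophilic end of the dipole and C5 the more nucleophilic alkyne carbon. It expected the carbon-carbon bond to lead for that reason, with O3 still farther from C7. Both forming bonds should stay far longer than in the finished ring, and that too should mark an early transition state.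

Now the optimised structure. The saddle point has C4-C5 at 2.28 Å at the transition state. The forecast of 2.22 Å for C4-C5 turned out 0.06 Å too short, which counts as a hit.

The second new contact in that structure is O3-C7 at 2.29 Å. The forecast of 2.40 Å for O3-C7 turned out 0.11 Å too long, which counts as a hit.

For scale, the finished ring at the other end has C4-C5 at 1.44 Å at the product end of the path and O3-C7 at 1.34 Å.

How far have the bonds come at the saddle point? Bond orders are Wiberg bond orders in the IAO basis and charges are IAO charges, at B3LYP-D3(BJ)/def2-SVP. In the calculation, the bond order of O3-C7 at the transition state, 0.20, is smaller than that of C4-C5, 0.26. The bonds that the partners bring with them show an N6-O3 bond order of 1.42 at the transition state, a C4-N6 bond order of 2.08 and a C5-C7 bond order of 2.51. C4-C5 stands at 22% of its change in bond order, and O3-C7 stands at 17% of its change in bond order. On average the two forming bonds stand at 19% of their change in bond order. As to the look of the saddle point, the blind forecast that the transition state would be early holds: this is an early transition state.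

Energies next. Unless something else is named, barriers are counted from the complex of the two partners and given in electronic energy, in the gas phase, at ωB97M-V/def2-TZVP//B3LYP-D3(BJ)/def2-SVP. The whole step comes with a -80.6 kcal/mol reaction energy at ωB97M-V/def2-TZVP//B3LYP-D3(BJ)/def2-SVP in the gas phase, in electronic energy, between the minima at the two ends of the path.

What does it cost to bring each partner into its saddle-point shape? The electronic distortion energy of partner B at B3LYP-D3(BJ)/def2-SVP in the gas phase, 9.2 kcal/mol, is smaller than that of partner A, 18.2 kcal/mol. Between the two partners in those shapes, the calculation has an electronic interaction energy of -19.3 kcal/mol between the two distorted partners at the transition state at B3LYP-D3(BJ)/def2-SVP in the gas phase. The 18.2 kcal/mol of electronic energy to distort partner A, the 9.2 kcal/mol of electronic energy to distort partner B and the electronic interaction energy of -19.3 kcal/mol between them add up to the barrier of 8.1 kcal/mol in electronic energy above the separated molecules at B3LYP-D3(BJ)/def2-SVP in the gas phase.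

The climb that matters for this step comes out as a barrier of 20.6 kcal/mol at ωB97M-V/def2-TZVP//B3LYP-D3(BJ)/def2-SVP in the gas phase, in electronic energy, above the complex of the two partners. The blind forecast of 15.0 kcal/mol for the barrier in electronic energy above the complex of the two partners at ωB97M-V/def2-TZVP//B3LYP-D3(BJ)/def2-SVP in the gas phase turned out 5.6 kcal/mol too low.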